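`O[C@H:3]1COC=[N:9][CH2:1]1`

A hydroxyl group and one hydrogen sit on C3, and the neighbouring ring atom C1 is a methylene carbon that bears H1 and a further hydrogen and is bonded to N9, the nitrogen of a carbon-nitrogen double bond: `O[C@H:3]1COC=[N:9][CH2:1]1>>O[CH2:3]COC=[N+:9]=[CH-:1]`. A class here gathers steps in which the same bonds change; in this step a carbon-hydrogen bond forms, a carbon-carbon bond breaks, a carbon-hydrogen bond breaks and a carbon-nitrogen single bond becomes a double bond; its fellow members are steps that start from one molecule, from two public data sets, recomputed here. In the steps of one class the same bonds change and the same ones share an atom; the members have at most 10 non-hydrogen atoms. The reactant `O[C@@H:3]1[CH2:1][N:9]=COC1` is a six-membered ring with one oxygen and one nitrogen in it. The carbon at the other end of the double bond from N9 bears one hydrogen and the ring oxygen, and a methylene carbon joins that oxygen to C3. One bond forms and two break in the same step: C3-H1 forms, C1-H1 breaks, and C3-C1, a bond of the ring, breaks. N9-C1 rises to a double bond. At the saddle point C3, C1 and H1 form a ring of three atoms, and N9 lies outside it. In the open-chain product `[CH-:1]=[N+:9]=COC[CH2:3]O`, C3 is a methylene carbon that bears the hydroxyl group and the former H1, N9 stands between two double bonds with a formal positive charge, and C1 bears one hydrogen and a formal negative charge. Gas phase, electronic energies, barriers from the minimum at the reactant end of the path; the geometries come from B3LYP-D3(BJ)/def2-SVP. This step's barrier is 91.2 kcal/mol at M06-2X/def2-TZVP and 92.0 kcal/mol at ωB97M-V/def2-TZVP: it moves by +0.8 kcal/mol. Among the 94 steps of its class computed alike the median move is -0.3 kcal/mol; between -1.1 kcal/mol and +1.1 kcal/mol lie eight of ten: this step lies inside that span. In the median the class hardly moves, by -0.3 kcal/mol: what matters is the allowance; what carries over to a next step computed alike is the barrier at M06-2X/def2-TZVP plus the class's median, with an allowance of 1.4 kcal/mol, as an estimate of the barrier at ωB97M-V/def2-TZVP: it held in eight of ten or more of these steps. Taken as it is, this step's barrier at M06-2X/def2-TZVP misses the one at ωB97M-V/def2-TZVP by 0.8 kcal/mol; the sum with the median, 90.9 kcal/mol, is 1.1 kcal/mol off, within the allowance; on this step the median added makes the miss larger, not smaller. This step is one of the 94 steps counted.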